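The forecaster had before it only the drawn structures, the list of bonds that change, and the statement of what was asked; no energy, no distance and no bond order from the calculation was available to it. The structures themselves say a good deal. The reactant `C=[C:6]([CH:4]=[O:1])[CH:7](N)[OH:5]` carries on C6 a terminal methylene group, the aldehyde group built from C4 and O1, and the carbon C7, which bears an amino group and the hydroxyl group made of O5 and H5. The products are `N[CH:7]=[O:5]` and `C=[C:6]=[CH:4][OH:1]`. To get from one side to the other, O5-H5 breaks, O1-H5 forms and C7-C6 breaks. Written with labels, the step is `C=[C:6]([CH:4]=[O:1])[CH:7](N)[OH:5]>>N[CH:7]=[O:5].C=[C:6]=[CH:4][OH:1]`. The six atoms H5, O5, C7, C6, C4 and O1 can be traced as a closed loop, so the hydrogen can pass from one oxygen to the other while the carbon-carbon link on the opposite side of the loop opens.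

From this the forecaster reasoned toward a barrier by weighing two influences. The forecaster argued that the amino group on C7 should stabilize the carbonyl group developing there, and that this should make the climb easier. The forecaster held that the fragment carrying O1 would be a cumulated enol of high energy. It reasoned that such a product should push the transition state toward the product side. The forecaster thought that a hydrogen transfer around a ring of six, joined to the cleavage of a carbon-carbon bond, would be costly in any case. For the geometry, the forecaster pictured C7-C6 as stretched past the range of a single bond but still short of full separation. It expected the hydrogen transfer to be advanced as well, with O5-H5 clearly elongated.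

The calculation locates a saddle point in which the reacting atoms form the ring of six, and the path runs in one stage. It is characterized by a single imaginary frequency of 980i cm-1. The starting geometry has O5-H5 at 0.97 Å at the reactant end of the path and C7-C6 at 1.54 Å. At the saddle point the calculation gives O1-H5 at 1.29 Å and O5-H5 at 1.14 Å and C7-C6 at 2.19 Å at the transition state. On the position of the hydrogen between its two oxygen atoms, O5-H5 at the transition state, 1.14 Å, is shorter than O1-H5, 1.29 Å.

How far each bond has gone is a separate question from its length, and for it a convention is needed: the bond orders are of Wiberg's kind, in the IAO basis and the charges are IAO charges, at B3LYP-D3(BJ)/def2-SVP. On that scale, O5-H5 stands at 45% of its change in bond order at the transition state, and O1-H5 stands at 45% of its change in bond order. For the carbon-carbon bond, C7-C6 stands at 66% of its change in bond order. As for the two parts of the event, at the transition state, C7-C6 is further along than O5-H5. Averaged over the ring, the three forming and breaking bonds have made 52% of their change in bond order on average at the transition state, and the calculation assigns a synchronicity of 0.86 at the transition state. The motion at the very top of the path is a matter of its own. In it, O1-H5 makes up 54% of the stretching of the three forming and breaking bonds in the imaginary mode, while C7-C6 makes up 4% of the stretching of the three forming and breaking bonds in the imaginary mode.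

The energies come next, and their convention is stated once: energies are given in electronic energy at M06-2X/def2-TZVP//B3LYP-D3(BJ)/def2-SVP in the gas phase, unless something else is named, and a barrier is counted from the minimum at the reactant end of the path. For the climb the calculation gives a barrier of 39.8 kcal/mol in electronic energy above the minimum at the reactant end of the path at M06-2X/def2-TZVP//B3LYP-D3(BJ)/def2-SVP in the gas phase. For the whole step it gives a reaction energy of 12.7 kcal/mol in electronic energy between the minima at the two ends of the path at M06-2X/def2-TZVP//B3LYP-D3(BJ)/def2-SVP in the gas phase.

What remains is the comparison with the forecast, item by item. On the energy, the blind forecast of 37.0 kcal/mol for the barrier in electronic energy above the minimum at the reactant end of the path at M06-2X/def2-TZVP//B3LYP-D3(BJ)/def2-SVP in the gas phase came out 2.8 kcal/mol too low. On the oxygen-hydrogen distance, the blind forecast of 1.30 Å for O5-H5 at the transition state came out 0.16 Å too long. On the carbon-carbon distance, the forecast of 2.10 Å for C7-C6 came out 0.09 Å too short, which counts as a hit. On the place of the saddle point along the path, the blind forecast that the transition state would be late does not hold: the transition state is central.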